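`CC(=O)[N-:3]/[N+:8](C)=[N:7]/C.C/[CH:5]=[CH:2]\C>>CC(=O)[N:3]1[N:8](C)[N:7](C)[C@@H:5](C)[C@H:2]1C`

`C/[N:7]=[N+:8](\C)[N-:3]C(=O)C(F)(F)F.C/[CH:5]=[CH:2]\C>>C[N:7]1[N:8](C)[N:3](C(=O)C(F)(F)F)[C@H:2](C)[C@@H:5]1C`

One class holds both reactions shown: taken from left to right as drawn, either one is a 1,3-dipolar cycloaddition of an azimine to an alkene.

The single change between the two structures is the group on N3: an acetyl group in the acetyl member, a trifluoroacetyl group in the trifluoroacetyl member, with three fluorine atoms in place of the three hydrogens of the acetyl methyl. On the left-hand side of each reaction stand two molecules. One is the azimine, a chain of three nitrogens, N3, N8 and N7, with a formal negative charge on N3, a formal positive charge on N8, a methyl group on each of N8 and N7, and a double bond between N8 and N7. The other is the alkene, whose C5 and C2 are joined by a double bond and carry one methyl group each. On the right-hand side stands one neutral molecule with a five-membered ring of N3, N8, N7, C5 and C2. In both reactions two bonds form, N7-C5 and N3-C2. N7-N8 drops to a single bond, C5-C2 drops to a single bond, and the formal charges on N3 and N8 are gone. The changed group stands on N3 on each side, and N3 is an atom of the new bond N3-C2. The carbonyl carbon of that group is bonded directly to N3; the three fluorine atoms of the trifluoroacetyl member stand on the carbon beyond it.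

Both reaction energies are defined alike: the difference between the separate, relaxed molecules of the two sides, with the left-hand side subtracted; only the medium changes; the reaction energies stay electronic and at B3LYP-D3(BJ)/def2-SVP; the structures of reactants and products were optimised once, in the gas phase, and both media use them; reaction energies are ranked with their signs, the more negative being the lower, and not ranked at 1.0 kcal/mol or less apart.

In the gas phase, -48.6 kcal/mol is computed as the reaction energy of the acetyl member, -43.4 kcal/mol as that of the trifluoroacetyl member, so that the acetyl member lies 5.2 kcal/mol lower.

Taken in a conductor-like polarizable continuum model of toluene, the reaction energy is -45.8 kcal/mol in the acetyl member's case and -40.1 kcal/mol in the trifluoroacetyl member's, so that the acetyl member lies 5.7 kcal/mol lower.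

Subtracting the acetyl member's reaction energy from the trifluoroacetyl member's gives the energy of a formal exchange: the trifluoroacetyl member's reaction forwards, the acetyl member's backwards.

From the gas phase to the conductor-like model of toluene, +2.8 kcal/mol is the shift of the acetyl member's reaction energy and +3.3 kcal/mol that of the trifluoroacetyl member's; that takes the difference from +5.2 kcal/mol to +5.7 kcal/mol: a change of 0.5 kcal/mol.

For 289 pairs from 214 reactions of the class, by size, reaction energies shift by 3.3 kcal/mol in the median and differences change by 0.5 kcal/mol; eight in ten differences change by no more than 0.9 kcal/mol; ranking is possible in the gas phase for 224 pairs: in the conductor-like model of toluene the ranking comes out the same in 207, opposite in none, too close to call in 17; this pair is part of that count.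

In the case of one more pair from this class, no correction is applied: the difference in the gas phase is taken over in the conductor-like model of toluene, and eight times out of ten that misses by 0.9 kcal/mol or less; the ranking is kept in 207 of 224 ranked pairs; for a single reaction energy the median shift is 3.3 kcal/mol, two times the difference's 0.5 kcal/mol or more; the counts compare one setting with the other and give no verdict on the continuum model.

Held against that rule, this pair's difference changes by 0.5 kcal/mol, within the rule's 0.9 kcal/mol; in the gas phase as in the conductor-like model of toluene, the lower reaction energy belongs to the acetyl member.

How often such an estimate holds was counted on some computed cases of the class; for further cases it may hold less often.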